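Start with what is on the paper. The azide `COC(=O)[N:1]=[N+:3]=[N-:8]` has the ester group on N1, with N3 in the middle of the chain and N8 bare at the open end. The cyclopentene `O=C(C(F)(F)F)[C:7]1=[CH:5]CCC1` has its double bond between C5 and C7. C7 carries the trifluoroacetyl group, and C5 carries one hydrogen and sits next to a ring methylene. So one alkene carbon has the acyl group and the other does not, while one end of the azide has the ester group and the other has nothing.

That gives a fork: which end of the azide goes to which alkene carbon? One way is the trifluoroacetyl-bearing carbon at terminal nitrogen path, drawn as `COC(=O)[N:1]=[N+:3]=[N-:8].O=C(C(F)(F)F)[C:7]1=[CH:5]CCC1>>COC(=O)[N:1]1[N:3]=[N:8][C@@:7]2(C(=O)C(F)(F)F)CCC[C@@H:5]12`. Here N1-C5 and N8-C7 form, and the product is `COC(=O)[N:1]1[N:3]=[N:8][C@@:7]2(C(=O)C(F)(F)F)CCC[C@@H:5]12`. The rival way is the trifluoroacetyl-bearing carbon at substituted nitrogen path, with the product `COC(=O)[N:1]1[N:3]=[N:8][C@H:5]2CCC[C@:7]21C(=O)C(F)(F)F`. There N1-C7 and N8-C5 form. On either path C5-C7 drops to a single bond and N1-N3 drops to a single bond. Both products have a new five-membered ring holding N1, N3, N8, C5 and C7, fused to the old cyclopentane ring along C5-C7. In both, C7 ends up with no hydrogen, and C5 keeps its one.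

From the structures one would expect the trifluoroacetyl group to draw density away from C5 and make it the electrophilic site. The forecaster reasoned that the ester group would tie up N1, and so mistook N8 for the nucleophilic end, which in an azide is the substituted nitrogen, here N1. On that mistaken premise, the pairing of N1 with C5 should leave the developing charges mismatched. The forecaster expected that the path with the trifluoroacetyl-bearing carbon at substituted nitrogen would have the lower barrier. It judged that this supposed electronic match would outweigh the penalty of placing N1 next to the acyl-bearing carbon, and that a gap would remain.

Here the level is ωB97M-V/def2-TZVP//B3LYP-D3(BJ)/def2-SVP in the gas phase, energies are told in electronic energy and a barrier is measured from the separated molecules, save where something else is named. On the two barriers, the blind forecast that the trifluoroacetyl-bearing carbon at substituted nitrogen path would have the lower barrier does not hold: the barrier in electronic energy above the separated molecules at ωB97M-V/def2-TZVP//B3LYP-D3(BJ)/def2-SVP in the gas phase on the trifluoroacetyl-bearing carbon at terminal nitrogen path, 16.6 kcal/mol, is lower than that on the trifluoroacetyl-bearing carbon at substituted nitrogen path, 18.9 kcal/mol. The blind forecast of 2.0 kcal/mol for the gap by which the trifluoroacetyl-bearing carbon at substituted nitrogen path would lie below the other, both barriers taken in electronic energy above the separated molecules at ωB97M-V/def2-TZVP//B3LYP-D3(BJ)/def2-SVP in the gas phase, came out 4.3 kcal/mol too large. Set side by side, the barrier in electronic energy above the separated molecules at ωB97M-V/def2-TZVP//B3LYP-D3(BJ)/def2-SVP in the gas phase of the trifluoroacetyl-bearing carbon at substituted nitrogen path lies 2.3 kcal/mol above that of the trifluoroacetyl-bearing carbon at terminal nitrogen path. The trifluoroacetyl-bearing carbon at terminal nitrogen path is favoured over the trifluoroacetyl-bearing carbon at substituted nitrogen path, of the paths computed.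

Now to the saddle points themselves. On both paths the reacting atoms form a ring of five atoms, and both transition states are s-trans: the oxygen of the non-reacting carbonyl group on C7 lies on the side of its bond to C7 away from the double bond. To follow the new bonds, the bond orders are of Wiberg's kind, in the IAO basis, at B3LYP-D3(BJ)/def2-SVP. N1-C5 has made 38% of its change in bond order at the transition state of the trifluoroacetyl-bearing carbon at terminal nitrogen path, and N8-C7 has made 29% of its change in bond order. On the rival path, N1-C7 has made 30% of its change in bond order at the transition state of the trifluoroacetyl-bearing carbon at substituted nitrogen path, and N8-C5 has made 43% of its change in bond order. How far along are the two structures overall? The transition state is early in both paths, and the two paths are about the same in the mean share of their change in bond order that the two forming bonds have made and the synchronicity, all at the transition state.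

Next, the two fused products. Between them, the reaction energy in electronic energy between the separate, relaxed molecules of the two sides at ωB97M-V/def2-TZVP//B3LYP-D3(BJ)/def2-SVP in the gas phase on the trifluoroacetyl-bearing carbon at terminal nitrogen path, -29.4 kcal/mol, and that on the trifluoroacetyl-bearing carbon at substituted nitrogen path, -29.2 kcal/mol, are about the same. For a second reading of the same two saddle points, the barrier in electronic energy above the separated molecules at B3LYP-D3(BJ)/def2-SVP in the gas phase on the trifluoroacetyl-bearing carbon at terminal nitrogen path, 9.6 kcal/mol, is lower than that on the trifluoroacetyl-bearing carbon at substituted nitrogen path, 11.0 kcal/mol.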